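Let us put the step on the board: `C([C@H]([N:6](Cc1c(Cl)nc2c(cccc2)c1)CCC[CH2:5][Br:7])CO)n1c(c(Cl)c(Cl)cn1)=O>>n1c(c(C[N+:6]2([C@@H](Cn3ncc(Cl)c(Cl)c3=O)CO)CCC[CH2:5]2)cc2ccccc21)Cl.[Br-:7]`. The forecaster reasoned at once that the lone pair of N6 should attack C5 from the back and expel bromide. Now look at what is drawn. N6 carries three carbon groups, and one of them is a chain of four carbons whose terminal carbon C5 bears Br7. On the right we see a cation with a five-membered ring, and beside it a bromide ion. N6-C5 forms and C5-Br7 breaks.

What should all this cost? The forecaster argued that a neutral molecule turning into a separated cation and anion should be expensive. It expected little direct help from the tether of four carbons. The forecaster judged N6 a poorer nucleophile than a simple trialkylamine, because the chloroquinolinylmethyl group should draw electron density from it. On the other side of the ledger, the aromatic rings, the carbonyl region and the hydroxyl group should stabilise the charges. The forecaster pictured the hydroxyl hydrogen reaching toward the departing bromide, and that contact should lower the barrier compared with a small amine and alkyl bromide. The forecaster concluded that these effects would partly offset each other in its figure for the barrier. For the geometry, the forecaster reasoned that making an ion pair would demand a late transition state. It expected C5-Br7 to be strongly stretched, and it expected N6-C5 to be fairly advanced.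

Now we turn to the calculation. What happens here is a displacement of bromide by an amine of the same chain, which closes a ring. For the energies, values are gas-phase electronic energy, counted from the minimum at the start of the path, if nothing else is said. The origin of the energies and coordinates is a neural network potential named OrbMol v2.

How high is the climb? For this step we write a barrier that comes to 30.6 kcal/mol. The blind guess of 23.0 kcal/mol for the barrier was 7.6 kcal/mol too low. Beside that number goes a 0.3 kcal/mol reaction energy between the two end minima, where the products stay together as an ion pair. The barrier rests on a single starting conformer.

Now the bonds. We write up C5-Br7 measuring 1.96 Å at the reactant end of the path and N6-C5 measuring 1.52 Å at the path's product end. GFN2-xTB gave the Wiberg bond orders. On the board we add an N6-C5 bond order of 0.38 at the transition state and a C5-Br7 bond order of 0.49. Turning to the distances in that same picture, we read N6-C5 measuring 1.97 Å at the saddle point. On that distance, the guess of 2.05 Å for N6-C5 turned out 0.08 Å too long. The other bond appears with C5-Br7 at 2.55 Å in the transition structure. The forecast of 2.60 Å for C5-Br7 turned out 0.05 Å too long. The potential was built to copy ωB97M-V with def2-TZVPD. The uphill reaction energy belongs to the gas phase. A polar solvent stabilises the ammonium and bromide ions, and there such a ring closure runs downhill.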